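The task is to follow `[BH3-][NH3+]` and `C=Nc1cccc(C(F)(F)F)c1` along their reaction path, bond by bond, and to state the height of its barrier. The reaction as drawn is `[BH3-:5][NH3+:1].FC(F)(F)c1cccc([N:6]=[CH2:7])c1>>[BH2:5][NH2:1].FC(F)(F)c1cccc([NH:6][CH3:7])c1`. The step drawn here, read from left to right, is a transfer of two hydrogens from an amine borane to an imine.

At the reactant end, B5 carries H5 and two other hydrogens, and N1 carries H1 and two other hydrogens, with B5 and N1 joined by a single bond; the formal negative charge stands on B5 and the formal positive charge on N1. In the other partner, N6 is doubly bonded to C7, a methylene end, and singly bonded to a six-membered carbon ring, which holds the trifluoromethyl group meta to N6. Comparing the two sides of the arrow, H1 must move from N1 to N6, and H5 must move from B5 to C7. Two bonds form, H1-N6 and H5-C7. Two bonds break, H1-N1 and B5-H5. C7-N6 drops to a single bond. The drawn product on that side carries a methyl group on N6, with H1 on the same nitrogen. The other product has B5 and N1 with two hydrogens each. Both hydrogens leave one partner and arrive on the other, in the same step.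

The energies come next. Energies are given in electronic energy at B3LYP-D3(BJ)/def2-SVP in the gas phase, unless something else is named, and a barrier is counted from the complex of the two partners. The charges are IAO charges and the bond orders are of Wiberg's kind, in the IAO basis. The four bonds to read on the path are H1-N6, H5-C7, H1-N1 and B5-H5. For these four, 4% into the stretch of the path in which the bonds change, the electronic energy at B3LYP-D3(BJ)/def2-SVP in the gas phase stands at 7.6 kcal/mol above the complex of the two partners; H1-N6 is 1.76 Å long (bond order 0.12), H5-C7 is 2.00 Å long (0.08), H1-N1 is 1.05 Å long (0.79), B5-H5 is 1.23 Å long (0.88). The path runs in one stage.

Where does the transition state lie? The transition state lies at 42% of the stretch of the path in which the bonds change. How far have the bond changes come there? Judged by how far the bond changes have come at the transition state, 34% on average (under 40% early, over 60% late), the transition state is early; the per cent of the stretch says where it lies on the way, which is another measure. How high is the barrier? The calculation gives a 12.8 kcal/mol barrier in electronic energy above the complex of the two partners at B3LYP-D3(BJ)/def2-SVP in the gas phase, and beside it stands an 18.4 kcal/mol barrier in electronic energy above the complex of the two partners at ωB97M-V/def2-TZVP//B3LYP-D3(BJ)/def2-SVP in the gas phase.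

At the transition state, the atoms to look at are H1 and H5, each with its old and its new partner. In the calculation, 42% into the stretch of the path in which the bonds change, the electronic energy at B3LYP-D3(BJ)/def2-SVP in the gas phase stands at 12.8 kcal/mol above the complex of the two partners; H1-N6 is 1.47 Å long (bond order 0.29), H5-C7 is 1.45 Å long (0.39), H1-N1 is 1.15 Å long (0.61), B5-H5 is 1.37 Å long (0.55). The point at 42% of that stretch is not the path's end: its energy stands 43.9 kcal/mol above the minimum at the product end of the path. The step has a reaction energy in electronic energy between the minima at the two ends of the path at B3LYP-D3(BJ)/def2-SVP in the gas phase that comes to -31.1 kcal/mol.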